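What does a reader of the bare structures have to go on? The forecaster thought of the carbonyl group at once: it should be a poor partner for a ring diene. Drawn out, the step is `Cl[C:5]1=[CH:2]C[CH:4]=[CH:3]1.Fc1cc(F)cc([CH:7]=[O:1])c1>>Fc1cc(F)cc([C@@H:7]2[C@H:2]3C[C@H:4]([CH:3]=[C:5]3Cl)[O:1]2)c1`. The step drawn here, read from left to right, is a hetero-Diels-Alder reaction of a diene with a heterodienophile. Partner A is `Cl[C:5]1=[CH:2]C[CH:4]=[CH:3]1`, which bears C2, C3, C4 and C5, and partner B is `[O:1]=[CH:7]c1cc(F)cc(F)c1`, which bears O1 and C7.

What can be read off the drawing? In partner A, C2 and C4 are the two ends of the diene, a methylene carbon links them, and a chlorine stands on C5. In partner B, C7 carries the oxygen O1 and an aryl ring with two fluorines. Two bonds form, C2-C7 and C4-O1. C7-O1 drops to a single bond, C5-C3 rises to a double bond, and C2-C5 and C3-C4 drop to single bonds. The product has a ring of six atoms, C2, C5, C3, C4, O1 and C7, and the methylene carbon bridges C2 and C4.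

How high should the barrier be? The forecaster reasoned that the orbital match between this diene and a strongly polarized carbon-oxygen double bond would be mediocre. It reasoned that the two fluorines would make C7 more electrophilic and help somewhat, and that the chlorine on C5 would work the other way. The forecaster expected a barrier well above that of an ordinary diene reaction with a carbon-carbon dienophile.

How long should the forming bonds be at the transition state? The forecaster reasoned that C7 would be the site most readily attacked by a diene end. It thought that oxygen would be reluctant to accept its new bond until charge had shifted, and that C4-O1 would therefore stay considerably longer than C2-C7. From the barrier and these distances the forecaster concluded that the transition state would be central.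

Each of these claims needs its number, and the height comes up for testing with one convention in place: what follows is electronic energy at ωB97X-D/def2-SVP on geometries from B3LYP-D3(BJ)/def2-SVP in the gas phase, with each barrier counted from the separated molecules, wherever nothing else is named. On the geometries optimised at B3LYP-D3(BJ)/def2-SVP, the saddle point's and those of the minima on both sides, the barrier in electronic energy above the separated molecules in the gas phase comes to 13.3 kcal/mol at B3LYP-D3(BJ)/def2-SVP, 14.6 kcal/mol at M06-2X/6-31G(d), 13.4 kcal/mol at PBE0-D3(BJ)/def2-TZVP, 19.9 kcal/mol at ωB97X-D/def2-TZVP and 15.9 kcal/mol at ωB97X-D/def2-SVP. The blind forecast of 28.0 kcal/mol for the barrier in electronic energy above the separated molecules at ωB97X-D/def2-SVP//B3LYP-D3(BJ)/def2-SVP in the gas phase proved 12.1 kcal/mol too high.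

And where does the step end? The calculation arrives at a reaction energy that comes to -14.3 kcal/mol between the separate, relaxed molecules of the two sides, in electronic energy at ωB97X-D/def2-SVP//B3LYP-D3(BJ)/def2-SVP in the gas phase.

What do the frontier orbitals of the two molecules look like? Partner A brings the HOMO of partner A at -6.2 eV at B3LYP-D3(BJ)/def2-SVP and the LUMO of partner A at -0.9 eV at B3LYP-D3(BJ)/def2-SVP. Partner B brings the HOMO of partner B at -7.5 eV at B3LYP-D3(BJ)/def2-SVP and the LUMO of partner B at -2.4 eV at B3LYP-D3(BJ)/def2-SVP. Which pairing do these levels pick out? The gap from the HOMO of partner B to the LUMO of partner A at B3LYP-D3(BJ)/def2-SVP, 6.6 eV, is larger than the gap from the HOMO of partner A to the LUMO of partner B at B3LYP-D3(BJ)/def2-SVP, 3.8 eV.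

Now the geometry of the saddle point, one bond at a time. The optimised structure has C2-C7 at 1.98 Å at the transition state. The forecast of 2.05 Å for C2-C7 proved 0.07 Å too long, which counts as a hit. For the carbon-oxygen bond the calculation has C4-O1 at 2.01 Å. The forecast of 2.32 Å for C4-O1 proved 0.31 Å too long. In the product the two new bonds stand at C2-C7 at 1.58 Å at the product end of the path and C4-O1 at 1.46 Å.

Lengths alone leave open how much bonding exists at that point, and for this a definition is needed: by bond order is meant the Wiberg bond order in the IAO basis, by charge the IAO charge, at B3LYP-D3(BJ)/def2-SVP. The forming bonds appear as C2-C7 with a bond order of 0.50 at the transition state and C4-O1 with a bond order of 0.38. The carbonyl bond stands as C7-O1 with a bond order of 1.36. Around the diene the values are C5-C3 with a bond order of 1.43, C2-C5 with a bond order of 1.28 and C3-C4 with a bond order of 1.38.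

How much charge passes between the two molecules? Partner A has given up 0.28 e of charge at the transition state, and partner B has taken up 0.28 e of charge at the transition state.

How far along is the whole event at this point? C2-C7 has made 54% of its change in bond order at the transition state, and C4-O1 has made 41% of its change in bond order. The two forming bonds have made 47% of their change in bond order on average, and the calculation assigns a synchronicity of 0.87 at the transition state. Seen from end to end, the path has a single stage. The blind forecast that the transition state would be central holds: this is a central transition state.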